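The diene `[CH2:6]=[CH:9]/[CH:7]=[CH:3]\Cl` carries a chlorine on its end carbon C3, while its other end, C6, is a plain methylene group. In the quinone `O=C1[CH:8]=[CH:4]C(=O)C(F)=C1` the carbons C4 and C8 each bear one hydrogen and each sit next to a carbonyl group. The fluorine stands on the other double bond of that ring. As drawn, C3-C4 forms and C6-C8 forms, C9-C7 rises to a double bond, C6-C9, C7-C3 and C4-C8 drop to single bonds, and a new six-membered ring is fused onto the quinone ring in `O=C1C(F)=CC(=O)[C@H]2CC=C[C@@H](Cl)[C@@H]12`. The transition state has the exo shape.

How high should the climb be? The forecaster reasoned that the two carbonyl groups pull electron density away from C4 and C8, and that the fluorine should help further. It expected two things to push the barrier up. The chlorine would lie on the inside of the reactive shape of the diene, so reaching that shape should cost energy. The forecaster thought that the exo arrangement would give up some overlap with the carbonyl groups.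

How far down should the product lie? The forecaster argued that trading two pi bonds for two sigma bonds should release energy, but that the quinone would give up conjugation of one double bond with its carbonyl groups.

A convention comes before any value: unless something else is named, an energy here is an electronic energy at ωB97M-V/def2-TZVP on geometries from B3LYP-D3(BJ)/def2-SVP in the gas phase, and a barrier is counted from the separated molecules. The saddle point then stands as a 22.1 kcal/mol barrier in electronic energy above the separated molecules at ωB97M-V/def2-TZVP//B3LYP-D3(BJ)/def2-SVP in the gas phase. The blind forecast of 18.5 kcal/mol for the barrier in electronic energy above the separated molecules at ωB97M-V/def2-TZVP//B3LYP-D3(BJ)/def2-SVP in the gas phase was 3.6 kcal/mol too low. On the product side the calculation finds a -43.5 kcal/mol reaction energy in electronic energy between the separate, relaxed molecules of the two sides at ωB97M-V/def2-TZVP//B3LYP-D3(BJ)/def2-SVP in the gas phase. As for this energy, the blind forecast of -29.0 kcal/mol for the reaction energy in electronic energy between the separate, relaxed molecules of the two sides at ωB97M-V/def2-TZVP//B3LYP-D3(BJ)/def2-SVP in the gas phase was 14.5 kcal/mol too high.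

What does the kind of energy do to the value? With vibrations included, going from electronic energy to electronic energy with zero-point energy at B3LYP-D3(BJ)/def2-SVP in the gas phase raises the barrier, counted from the separated molecules, by 1.5 kcal/mol. For the next kind, going from electronic energy to enthalpy at B3LYP-D3(BJ)/def2-SVP in the gas phase moves the barrier, counted from the separated molecules, by 0.8 kcal/mol, which counts as about the same. Then comes free energy: going from electronic energy to free energy (low modes after Grimme, 1 atm) at B3LYP-D3(BJ)/def2-SVP in the gas phase raises the barrier, counted from the separated molecules, by 16.0 kcal/mol.

The standard state of a free energy for dissolved species is a fixed concentration of each species, taken as one mole per litre, in place of a fixed gas pressure. With that state the same saddle point has a 36.1 kcal/mol barrier in free energy (low modes after Grimme, 1 M) above the separated molecules at ωB97M-V/def2-TZVP//B3LYP-D3(BJ)/def2-SVP in the gas phase.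

From where is the count taken? The two partners can form a complex, and from it the calculation has a 25.3 kcal/mol barrier in electronic energy above the complex of the two partners at ωB97M-V/def2-TZVP//B3LYP-D3(BJ)/def2-SVP in the gas phase.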